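Let us start with the frontier orbitals of the two molecules on your page: partner A is `C[C:9](C)=[O+:3][O-:1]`, which bears O1, O3 and C9, and partner B is `[OH:5]CCCCC(F)F`, which bears O5 and H5. Where do their orbitals lie? The calculation places the HOMO of partner A at -6.0 eV at B3LYP-D3(BJ)/def2-SVP and the LUMO of partner A at -1.6 eV at B3LYP-D3(BJ)/def2-SVP. Next to them stand the HOMO of partner B at -7.6 eV at B3LYP-D3(BJ)/def2-SVP and the LUMO of partner B at 0.9 eV at B3LYP-D3(BJ)/def2-SVP. Which pairing of a filled with an empty orbital is the closer one? The gap from the HOMO of partner A to the LUMO of partner B at B3LYP-D3(BJ)/def2-SVP, 6.9 eV, is larger than the gap from the HOMO of partner B to the LUMO of partner A at B3LYP-D3(BJ)/def2-SVP, 6.0 eV.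

Now look at the reaction itself: `C[C:9](C)=[O+:3][O-:1].FC(F)CCCC[OH:5]>>C[C:9](C)([O:3][OH:1])[O:5]CCCCC(F)F`. As drawn, from left to right, this step is an addition of the O-H bond of a single water or alcohol molecule across a carbonyl oxide, computed in the gas phase.

Read the drawing with me. C9 carries two methyl groups and O3, and O3 carries O1. In partner B, O5 bears H5, and four methylene groups separate O5 from the carbon that bears the two fluorines. Which bonds have to change? C9-O5 forms, O1-H5 forms and O5-H5 breaks, while C9-O3 drops to a single bond. Which atom takes what? The drawing tells you that: O1 takes H5, and C9 takes O5. What stays open? Do these bonds change in one motion or in several stages, and where between reactant and product does the saddle point lie?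

Go to the transition state. Its optimised structure has C9-O5 at 2.01 Å and O1-H5 at 1.38 Å and O5-H5 at 1.10 Å at the transition state. What moves there? You find a single imaginary frequency of 490i cm-1, and O1-H5 makes up 60% of the stretching of the three forming and breaking bonds in the imaginary mode.

To measure progress, one convention: the bond orders are of Wiberg's kind, in the IAO basis, at B3LYP-D3(BJ)/def2-SVP. How far has each bond come? C9-O5 has covered 35% of the way to its product bond order at the transition state. O1-H5 has covered 27% of the way to its product bond order, and O5-H5 has covered 25% of the way to its product bond order. And the position of the saddle point? On average the three forming and breaking bonds stand at 29% of their change in bond order, and the transition state is early. What about the shape of the path? Along the path the bonds change in one stage, and along the path O1-H5 and O5-H5 change together.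

Now the energies, and a convention for them: unless something else is named, an energy here is an electronic energy at ωB97M-V/def2-TZVP on geometries from B3LYP-D3(BJ)/def2-SVP in the gas phase and a barrier is counted from the separated molecules. What does it cost to bend each partner into shape? The electronic distortion energy of partner A at B3LYP-D3(BJ)/def2-SVP in the gas phase, 19.0 kcal/mol, is larger than that of partner B, 10.1 kcal/mol. Against that cost stands an electronic interaction energy of -37.9 kcal/mol between the two distorted partners at the transition state at B3LYP-D3(BJ)/def2-SVP in the gas phase.

How high is the barrier? The calculation gives a barrier that comes to -4.9 kcal/mol above the separated molecules, in electronic energy at ωB97M-V/def2-TZVP//B3LYP-D3(BJ)/def2-SVP in the gas phase. Beside it stands a barrier that comes to 9.2 kcal/mol above the complex of the two partners, in electronic energy at ωB97M-V/def2-TZVP//B3LYP-D3(BJ)/def2-SVP in the gas phase. The separated molecules first bind to a complex that lies 14.1 kcal/mol below them; the saddle point lies above that complex and below the separated molecules: hence the minus sign.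

Where does the step end? The product `CC(C)(OO)OCCCCC(F)F` comes with a -43.9 kcal/mol reaction energy between the separate, relaxed molecules of the two sides, in electronic energy at ωB97M-V/def2-TZVP//B3LYP-D3(BJ)/def2-SVP in the gas phase.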